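`C[C:4](C)([NH2:3])[CH:6](N)[C:1]#N`

What has to happen to the bonds here, and what must be known about each of them? N3-C1 forms. C6-C1 breaks, and C4-N3 breaks. Between them lies C4-C6, drawn single in the reactant; it rises to a double bond in the product. The reactant is `C[C:4](C)([NH2:3])[CH:6](N)[C:1]#N`. In it C4 carries two methyl groups and the amino nitrogen N3. Its neighbour C6 carries a second amino group and the cyano carbon C1. The products are `C[C:4](C)=[CH:6]N` and `N#[C:1][NH2:3]`. So the amino group leaves C4 and ends on the cyano carbon, while the cyano group leaves C6. The reacting atoms N3, C4, C6 and C1 close a ring of four atoms at the transition state.

The drawing says which bonds change and nothing else. Several things stay open. Do the three bonds change in one go or one after the other? Where along the way does the transition state lie? How high is the barrier?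

Any statement about how far a bond has come needs a yardstick, and it is this: the bond orders are of Wiberg's kind, in the IAO basis and the charges are IAO charges. Energies need a convention as well: barriers are counted from the minimum at the reactant end of the path; unless something else is named they are given in electronic energy, in the gas phase, at B3LYP-D3(BJ)/def2-SVP.

Now walk the path from the reactant end. The place to stop is the middle of the stretch, and the thing to look at there is each of the three bonds in turn: how long is the contact between nitrogen and cyano carbon, and what do the two old bonds still hold? In the calculation, 50% into the stretch of the path in which the bonds change, the electronic energy at B3LYP-D3(BJ)/def2-SVP in the gas phase stands at 67.6 kcal/mol above the minimum at the reactant end of the path; N3-C1 is 1.50 Å long (bond order 0.85), C6-C1 is 1.62 Å long (0.76), C4-N3 is 2.05 Å long (0.45).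

Is this point close to the top? On that the computed path is clear: the transition state lies at 51% of the stretch of the path in which the bonds change. And where does the transition state stand when the bonds themselves are the yardstick? Judged by how far the bond changes have come, the transition state is central.

How high, then, is the top? The path itself has a barrier in electronic energy above the minimum at the reactant end of the path at B3LYP-D3(BJ)/def2-SVP in the gas phase that comes to 67.7 kcal/mol. One method alone is thin ground for such a number, and a second energy on the same geometry yields a barrier in electronic energy above the minimum at the reactant end of the path at ωB97M-V/def2-TZVP//B3LYP-D3(BJ)/def2-SVP in the gas phase that comes to 75.8 kcal/mol.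

Beyond the top the thing to check is the carbon-carbon bond to the cyano group. What is left of it, and what is left of the link between C4 and its nitrogen? Further on, 75% into the stretch of the path in which the bonds change, the electronic energy at B3LYP-D3(BJ)/def2-SVP in the gas phase stands at 58.5 kcal/mol above the minimum at the reactant end of the path; N3-C1 is 1.41 Å long (bond order 1.04), C6-C1 is 1.85 Å long (0.44), C4-N3 is 2.40 Å long (0.09).

That leaves the question of sequence. Is there a pause anywhere, a second phase? The computed answer is that along the path the bonds change in one stage. Within that, which bonds can be ranked against the departing cyano group? For the new bond, along the path C6-C1 lags behind N3-C1. For the other breaking bond, along the path C6-C1 lags behind C4-N3.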